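A: Read the reactant `[H]/[N:6]=[CH:3]/NC(N)=O` as drawn. C3 is doubly bonded to N6, carries H3, and is singly bonded to a nitrogen that belongs to a urea unit. N6 bears one hydrogen of its own.
B: And the product?
A: `NC(=O)N[C-:3]=[NH2+:6]`. The former H3 now sits on N6, which is drawn with a positive formal charge, and C3 is drawn with a negative one. So C3-H3 breaks and N6-H3 forms, and at the transition state C3, N6 and H3 make a ring of three atoms.
B: What would one say from the structures alone?
A: The forecaster reasoned that the hydrogen would have to bridge the carbon-nitrogen bond at a poor angle, so a very high barrier was expected. It reasoned that the urea carbonyl would weaken the support for the product carbon, so the product should lie high. The forecaster thought the way back should also cost a good deal, and that zero-point energy and the type of functional would trim the forward value somewhat.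
B: And the geometry?
A: Both bonds to H3 were expected to be stretched beyond their normal lengths by alike amounts. The forecaster judged that C3-H3 would be slightly further along, since it thought the total bonding to the hydrogen would be reduced in the small ring.

Bond orders (Wiberg, IAO basis) and IAO charges are ours, at B3LYP-D3(BJ)/def2-SVP on the geometries of the data set of Grambow, Pattanaik and Green, as is any energy named at that level. The saddle point and the energies at B97-D3/def2-mSVP are that set's own: electronic energies with zero-point energy in the gas phase, each side as the set optimised it. The set checked that the motion of the imaginary mode fits the bonds that change, and it reports no path followed down from the saddle point.

B: How long are the two bonds to H3 at the saddle point?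
A: The optimised structure has N6-H3 at 1.26 Å and C3-H3 at 1.29 Å at the transition state. For reference, there is C3-H3 measuring 1.10 Å in the reactant and N6-H3 measuring 1.01 Å in the product.
B: The verdicts on those lengths?
A: For the forming bond, the blind forecast of 1.27 Å for N6-H3 at the transition state is 0.01 Å longer than the calculated value and counts as a hit. The forecast of 1.29 Å for C3-H3 is exactly the calculated value and counts as a hit.
B: How far has each bond changed?
A: In bond order, N6-H3 has made 44% of its change in bond order, and C3-H3 has made 50% of its change in bond order. As to which of the two has changed further: the blind forecast that C3-H3 would be further along than N6-H3 at the transition state has the numbers leaning in its favour: the bond orders put C3-H3 ahead, though the lead is not wide enough on every measure for a firm call.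
B: Where does that place the saddle point?
A: The transition state is central, with a synchronicity of 0.94 at the transition state.
B: Does H3 change in charge?
A: The calculation assigns a charge of 0.14 e on H3 in the reactant and a charge of 0.31 e on H3 at the transition state.
B: How high is the climb?
A: It comes out as a 75.3 kcal/mol barrier above the reactant. On that energy, the blind forecast of 76.0 kcal/mol for the barrier lies 0.7 kcal/mol over the calculated value and counts as a hit.
B: How do the two sides compare?
A: The computed balance is a reaction energy of 32.0 kcal/mol.
B: And the way back?
A: The calculation finds a reverse barrier above the product that comes to 43.3 kcal/mol.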